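What sits on or next to the reacting atoms? Before any claim about energy, look at the drawing: `CCCN(c1ccncc1)n1cccc1/[CH:10]=[N:3]/c1ccc(F)cc1.C/[CH:2]=[CH:8]\[N:11]1CCC[C@H]1[C:5](=O)[OH:1]>>CCCN(c1ccncc1)n1cccc1[C@@H:10]([NH:3]c1ccc(F)cc1)[C@@H:2](C)/[CH:8]=[N+:11]1\CCC[C@H]1[C:5](=O)[O-:1]`. In the substrate, C10 is doubly bonded to N3 and carries a pyrrole ring, and N3 carries a para-fluorophenyl group. In the propanal proline enamine, C2 bears a methyl group and is doubly bonded to C8, and C8 sits on the ring nitrogen N11. The carboxylic acid on the proline ring holds H1 on O1. In the product, C10 and C2 are joined, N3 bears the former H1, C10-N3 and C8-C2 have dropped to single bonds, C8 is doubly bonded to N11, and O1 belongs to a carboxylate. Two bonds form, C10-C2 and N3-H1, and one breaks, H1-O1. Read left to right, the step is an addition of a proline enamine to an imine.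

The drawing gives no lengths and no height. All one has at this stage is a forecast. The forecaster reasoned that the pyrrole ring would donate into the imine and raise the barrier. The product should be an internal ion pair, and the forecaster argued that the moving proton would shield this separation of charge. That shielding should hold the barrier down. The forming nitrogen anion was thought to be much more basic than the carboxylate, so the proton should sit in the shared region between N3 and O1. The forecaster expected it to lie closer to oxygen because the carbon-carbon bond would be incomplete.

So where do the atoms stand at the saddle point? The optimised structure has C10-C2 at 2.31 Å and N3-H1 at 1.05 Å and H1-O1 at 1.63 Å at the transition state. On the nitrogen side, the forecast of 1.33 Å for N3-H1 turned out 0.28 Å too long. The forecast of 1.18 Å for H1-O1 turned out 0.45 Å too short.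

A length needs a reference: what do the two sides of the step have? The calculation has H1-O1 at 0.99 Å at the reactant end of the path, and beside it stand N3-H1 at 1.02 Å at the product end of the path and C10-C2 at 1.59 Å at the product end of the path.

Lengths are one measure, and the bonding is another. The Wiberg bond orders come from GFN2-xTB. The saddle point shows a bond order of 0.25 for C10-C2 at the transition state, a bond order of 0.80 for N3-H1 and a bond order of 0.10 for H1-O1. The remaining bonds around the reacting atoms need checking too. Here the same structure has a bond order of 1.46 for C8-C2 and a bond order of 1.36 for N11-C8, and beside them come a bond order of 1.36 for C10-N3 and a bond order of 1.41 for O1-C5.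

Only now does the height come into question, and with it the basis of the numbers. All is gas phase and electronic energy, with the complex of the two partners as the zero, where nothing else is named. Geometries and energies come from OrbMol v2, a neural network potential.

How high is the saddle point? The climb comes out as a barrier of 15.6 kcal/mol. The blind forecast of 12.0 kcal/mol for the barrier turned out 3.6 kcal/mol too low. Only one starting conformer was followed.

And where does the step end? The calculation arrives at a -0.6 kcal/mol reaction energy, between the minima at the two ends of the path. The potential was trained to reproduce ωB97M-V/def2-TZVPD. To match DFT on steps of this kind, the energy of the saddle point was lowered by three tenths of a kcal/mol.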